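The bonds to be made in `C/[CH:4]=[CH:9]\N.[H]/[N:2]=[C:7](/C)N>>C[C:7]1(N)[NH:2][CH:4](C)[CH:9]1N` are C7-C9 and N2-C4, and nothing is broken outright. A class here gathers steps in which the same bonds change; in this step a carbon-carbon bond forms, a carbon-nitrogen bond forms, a carbon-carbon double bond becomes a single bond and a carbon-nitrogen double bond becomes a single bond; its fellow members are steps that start from two molecules, from a public data set, recomputed here. The class takes in which changing bonds share an atom and leaves out all else in a structure; in size the members go up to 10 non-hydrogen atoms.

The enamine `C/[CH:4]=[CH:9]\N` has its double bond between C4 and C9. C4 carries a methyl group and one hydrogen, C9 carries an amino group and one hydrogen, and the methyl and amino groups are drawn on the same side of the double bond. The second molecule, acetamidine `[H]/[N:2]=[C:7](/C)N`, has a double bond between C7 and N2. C7 carries a methyl group and an amino group, and N2 carries one hydrogen. Neither molecule bears a formal charge as drawn. The new bond C7-C9 links the amidine carbon to the amino-bearing end of the enamine, and the new bond N2-C4 links the amidine nitrogen to its methyl-bearing end. C9-C4 drops to a single bond, and C7-N2 drops to a single bond. The product `C[CH:4]1[NH:2][C:7](C)(N)[CH:9]1N` is an azetidine, with a new four-membered ring of N2, C4, C9 and C7. In this ring C7 bears the methyl and amino groups, N2 a hydrogen, C4 the methyl group and a hydrogen, and C9 the amino group and a hydrogen.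

In this class two molecules meet at the saddle point; level, geometries and harmonic frequencies: B3LYP-D3(BJ)/def2-SVP; ideal gases, 298.15 K, 1 atm each; barriers count from the separated molecules. Zero-point energy, thermal enthalpy and entropy all change on the way up; the first two changes, and minus the temperature times the third, make the electronic barrier a free energy of activation. This step has an electronic barrier of 62.9 kcal/mol; in free energy it stands at 76.7 kcal/mol: a correction of +13.8 kcal/mol. By itself the entropy term is +14.3 kcal/mol: two molecules that moved freely are one unit at the saddle point, and that motion is now vibration. 82 steps of the class are counted: their median correction is +13.4 kcal/mol, and four of five run from +12.1 kcal/mol to +14.4 kcal/mol; this step's correction lies inside that range. With only the electronic barrier of a further step in hand: add 13.4 kcal/mol, keep 1.3 kcal/mol as margin; at least four of five counted steps lay inside. Checked on this step itself: 76.3 kcal/mol from the rule, 76.7 kcal/mol from the calculation, a distance of 0.4 kcal/mol, inside the margin.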